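Only the structures and the list of changing bonds lay before the forecaster; every energy, length and bond order of the calculation stayed hidden from it. The step as drawn is `C[N+:8](=[CH2:5])[N-:3]C(=O)C(F)(F)F.C[C:7]#[C:1]c1ccco1>>C[N:8]1[CH2:5][C:7](C)=[C:1](c2ccco2)[N:3]1C(=O)C(F)(F)F`. The step drawn here, read from left to right, is a 1,3-dipolar cycloaddition of an azomethine imine to an alkyne. Partner A is `[CH2:5]=[N+:8](C)[N-:3]C(=O)C(F)(F)F`, which bears N3, C5 and N8, and partner B is `C[C:7]#[C:1]c1ccco1`, which bears C1 and C7.

In partner A, N8 carries a methyl group and a double bond to C5, and it bears the formal positive charge; N3 bears the formal negative charge and carries the trifluoroacetyl group. In partner B, the triple bond joins C1, which bears a furyl ring, to C7, which bears a methyl group. The bonds C5-C7 and N3-C1 form, C5-N8 drops to a single bond, and C7-C1 drops to a double bond. The product contains a five-membered ring with two adjacent nitrogen atoms and one carbon-carbon double bond.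

The forecaster reasoned that the trifluoroacetyl group would pull electron density out of N3 and make that nitrogen a poorer nucleophile. It reasoned that the methylene carbon C5 should then become the reactive, electrophilic end of the dipole. The forecaster expected the furyl ring to stabilise developing positive character on C1, while the methyl group on C7 should do little. From this pairing one would expect C5 to attack C7, with N3 quenching the charge on C1 in the same motion. The forecaster concluded that C5-C7 should be the more developed bond at the transition state and that N3-C1 should stay well behind it. The forecaster argued that the trifluoroacetyl group should also stabilise the dipole and reduce its reactivity. It reasoned that the alkyne would be only modestly activated and would have to bend out of its linear geometry, and that both points should add to the barrier. The forecaster pictured both forming bonds as still long and the alkyne as partly bent, so the transition state should sit midway between the two ends of the path.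

The calculation locates a saddle point with a single imaginary frequency of 355i cm-1. Its geometry has a C5-C7 distance of 2.07 Å at the transition state. The forecast of 2.15 Å for C5-C7 is 0.08 Å longer than the calculated value and counts as a hit. The other forming bond shows an N3-C1 distance of 2.70 Å. The forecast of 2.48 Å for N3-C1 is 0.22 Å shorter than the calculated value. The ring closes with a C5-C7 distance of 1.51 Å at the product end of the path and an N3-C1 distance of 1.43 Å.

By bond order is meant the Wiberg bond order in the IAO basis, by charge the IAO charge, at B3LYP-D3(BJ)/def2-SVP. The forming bonds appear as C5-C7 with a bond order of 0.38 at the transition state and N3-C1 with a bond order of 0.12. The bonds inherited from the partners stand at C5-N8 with a bond order of 1.40 and C7-C1 with a bond order of 2.35. C5-C7 has covered 38% of the way to its product bond order, and N3-C1 has covered 12% of the way to its product bond order. On average the two forming bonds stand at 25% of their change in bond order. The blind forecast that the transition state would be central does not hold: this is an early transition state. Along the path the bonds change in one stage, with a synchronicity of 0.46 at the transition state. C5-C7 makes up 95% of the stretching of the two forming bonds in the imaginary mode.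

Between the partners, partner B has given up 0.11 e of charge at the transition state, and partner A has taken up 0.11 e of charge at the transition state. The frontier orbitals place the HOMO of partner B at -5.9 eV at B3LYP-D3(BJ)/def2-SVP and the LUMO of partner A at -2.4 eV at B3LYP-D3(BJ)/def2-SVP. The gap from the HOMO of partner B to the LUMO of partner A at B3LYP-D3(BJ)/def2-SVP, 3.5 eV, is smaller than the gap from the HOMO of partner A to the LUMO of partner B at B3LYP-D3(BJ)/def2-SVP, 6.1 eV.

For the energies, unless the sentence names something else, read every energy as electronic energy at PBE0-D3(BJ)/def2-TZVP on geometries from B3LYP-D3(BJ)/def2-SVP in the gas phase and every barrier as measured from the separated molecules. On the cost of deforming the partners, the electronic distortion energy of partner B at B3LYP-D3(BJ)/def2-SVP in the gas phase, 10.1 kcal/mol, is smaller than that of partner A, 14.1 kcal/mol. Against this cost stands an electronic interaction energy of -18.3 kcal/mol between the two distorted partners at the transition state at B3LYP-D3(BJ)/def2-SVP in the gas phase. The overall step comes with a reaction energy of -58.5 kcal/mol in electronic energy between the separate, relaxed molecules of the two sides at PBE0-D3(BJ)/def2-TZVP//B3LYP-D3(BJ)/def2-SVP in the gas phase. For the climb itself, one set of structures, the saddle point and the minima on both sides as optimised at B3LYP-D3(BJ)/def2-SVP, gives a barrier in electronic energy above the separated molecules in the gas phase of 6.0 kcal/mol at B3LYP-D3(BJ)/def2-SVP, 14.3 kcal/mol at B3LYP/6-31G(d), 10.3 kcal/mol at B3LYP-D3(BJ)/def2-TZVP, 13.8 kcal/mol at ωB97M-V/def2-TZVP and 9.7 kcal/mol at PBE0-D3(BJ)/def2-TZVP. The blind forecast of 17.0 kcal/mol for the barrier in electronic energy above the separated molecules at PBE0-D3(BJ)/def2-TZVP//B3LYP-D3(BJ)/def2-SVP in the gas phase lies 7.3 kcal/mol over the calculated value.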